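`Br[C:3]([CH:4]=[CH2:8])=[CH2:6].C1CC1[CH:1]=[O:5]>>Br[C:3]1=[CH:4][CH2:8][C@H:1](C2CC2)[O:5][CH2:6]1`

`Br[C:3]([CH:4]=[CH2:8])=[CH2:6].CC[CH:1]=[O:5]>>CC[C@@H:1]1[CH2:8][CH:4]=[C:3](Br)[CH2:6][O:5]1`

Each of the two reactions drawn here, read from left to right, is a hetero-Diels-Alder reaction of a diene with a heterodienophile.

Both reactions start from the same diene, a four-carbon chain with a bromine on C3, double bonds at C3-C6 and C8-C4, and methylene ends at C6 and C8. Both use an aldehyde as the partner, with its carbon-oxygen double bond at C1-O5. The bond making is the same in the two reactions: C8-C1 forms and C6-O5 forms. No bond is drawn as breaking outright. C1-O5 drops to a single bond, C3-C6 drops to a single bond and C8-C4 drops to a single bond, while C4-C3 rises to a double bond. The one thing changed is the group on C1. In the cyclopropyl member the aldehyde carries a cyclopropyl group there, a three-membered carbon ring joined through one of its carbons; in the ethyl member the aldehyde is propanal, with an ethyl group there. C1 gains a bond, and the changed group sits directly on it. Each product is a six-membered ring of five carbons and one oxygen, running O5, C1, C8, C4, C3, C6, with the bromine on C3 and the ring double bond at C4-C3. The changed group stays on C1 in both products.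

At 1.0 kcal/mol or less a gap counts as too close to call; for either member a barrier is the height above the separated molecules; both levels use one set of geometries, optimised at B3LYP-D3(BJ)/def2-SVP; every barrier below is an electronic energy in the gas phase. For the cyclopropyl member the barrier at B3LYP-D3(BJ)/def2-SVP is 24.4 kcal/mol, for the ethyl member it is 22.8 kcal/mol; the ethyl member's is the lower by 1.6 kcal/mol. The cyclopropyl member comes to a barrier of 29.3 kcal/mol at ωB97M-V/def2-TZVP, the ethyl member to one of 27.9 kcal/mol, a gap of 1.4 kcal/mol with the ethyl member as the lower. Set against B3LYP-D3(BJ)/def2-SVP, ωB97M-V/def2-TZVP moves the cyclopropyl member's barrier by +4.9 kcal/mol and the ethyl member's by +5.1 kcal/mol; with its sign, as the ethyl member's barrier less the cyclopropyl member's, the gap reads -1.6 kcal/mol and then -1.4 kcal/mol: a move of 0.2 kcal/mol. Taking the counted pairs of the class together, 509 pairs of 516 reactions, a gap moves by 0.5 kcal/mol in the median where a barrier moves by 5.1 kcal/mol (sizes alone), and by 0.9 kcal/mol or less in eight pairs of ten; where the gap is called at B3LYP-D3(BJ)/def2-SVP, in 357 pairs, the order holds at ωB97M-V/def2-TZVP in 331, turns in 1 and is too close to call in 25; the count takes in this pair too. When a further pair of the class is taken up, the gap at ωB97M-V/def2-TZVP is estimated as the gap at B3LYP-D3(BJ)/def2-SVP, plus or minus 0.9 kcal/mol in eight cases of ten; a single barrier is another matter: its median move, 5.1 kcal/mol, is at least twice the gap's, 0.5 kcal/mol; what is counted is what the change of level does to a pair's gap, not the error of either level. Worked on this pair: a move of 0.2 kcal/mol, within the allowance of 0.9 kcal/mol; the pair's order holds: the ethyl member has the lower barrier at B3LYP-D3(BJ)/def2-SVP and at ωB97M-V/def2-TZVP.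

How often such an estimate holds was counted on some computed cases of the class; for further cases it may hold less often.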